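In `C/[CH:7]=[N+:5](/C)[O-:9].C[C:4](C)=[CH:1]CC#N>>C[C@H:7]1[N:5](C)[O:9][C:4](C)(C)[C@@H:1]1CC#N` the bonds that have to be made are C7-C1 and O9-C4, C7-N5 drops to a single bond and C1-C4 drops to a single bond. Is that the only way of joining these molecules? It is one of two by the drawing alone. In `C/[CH:7]=[N+:5](/C)[O-:9]` the reacting ends are C7 and O9, with N5 between them; in `C[C:4](C)=[CH:1]CC#N` C1 bears the cyanomethyl group and C4 bears two methyl groups. Those drawings leave open whether C7 joins C1 or C4. The other orientation is `C/[CH:7]=[N+:5](/C)[O-:9].C[C:4](C)=[CH:1]CC#N>>C[C@@H:7]1[N:5](C)[O:9][C@@H:1](CC#N)[C:4]1(C)C`: here the new bonds are C7-C4 and O9-C1, C7-N5 drops to a single bond and C4-C1 drops to a single bond. Either way the product holds a ring of five atoms: C7, N5, O9 and the two former alkene carbons.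

Each orientation also goes by two names, endo and exo, with the same bonds made under both. With C1 joined to C7, the endo cyanomethyl-bearing carbon at carbon path ends in `C[C@@H:7]1[C@@H:1](CC#N)[C:4](C)(C)[O:9][N:5]1C` and the exo cyanomethyl-bearing carbon at carbon path ends in `C[C@H:7]1[C@@H:1](CC#N)[C:4](C)(C)[O:9][N:5]1C`. With C1 joined to O9, the endo cyanomethyl-bearing carbon at oxygen path ends in `C[C@@H]1N(C)O[C@@H](CC#N)C1(C)C` and the exo cyanomethyl-bearing carbon at oxygen path ends in `C[C@@H]1N(C)O[C@H](CC#N)C1(C)C`. The two products of a pair are stereoisomers. That makes four paths from one pair of molecules, and the drawings leave open everything that has to be known.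

One convention comes ahead of any talk of progress or charge: by bond order is meant the Wiberg bond order in the IAO basis, by charge the IAO charge, at B3LYP-D3(BJ)/def2-SVP. Now the questions. How far apart are the reacting atoms at each transition state, and are the two new bonds equally far along? Which charges do the alkene carbons carry there? How high is each barrier, and can the four be told apart? What do the products come to?

Start with the endo path that joins C1 to C7. Its optimised structure shows 2.17 Å for C7-C1 and 2.11 Å for O9-C4 at the transition state of the endo cyanomethyl-bearing carbon at carbon path. At the transition state of the endo cyanomethyl-bearing carbon at carbon path, C7-C1 and O9-C4 are about equally far along. Does its exo counterpart look any different? It shows 2.23 Å for C7-C1 and 2.11 Å for O9-C4 at the transition state of the exo cyanomethyl-bearing carbon at carbon path, and C7-C1 and O9-C4 are about equally far along at the transition state of the exo cyanomethyl-bearing carbon at carbon path. Turning to the paths that join C1 to O9, the endo one has 2.20 Å for C7-C4 and 2.09 Å for O9-C1 at the transition state of the endo cyanomethyl-bearing carbon at oxygen path. Its exo counterpart has 2.20 Å for C7-C4 and 2.08 Å for O9-C1 at the transition state of the exo cyanomethyl-bearing carbon at oxygen path, and at the transition state of the exo cyanomethyl-bearing carbon at oxygen path, C7-C4 and O9-C1 are about equally far along. Where do these saddle points sit along their paths? The transition state is early in all four paths.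

What about the alkene carbons? The endo path that joins C1 to C7 has C1 with a charge of -0.19 e at the transition state of the endo cyanomethyl-bearing carbon at carbon path and C4 with a charge of 0.10 e. The exo path of that pair has C1 with a charge of -0.20 e at the transition state of the exo cyanomethyl-bearing carbon at carbon path and C4 with a charge of 0.10 e. Of the paths that join C1 to O9, the endo one has C1 with a charge of -0.07 e at the transition state of the endo cyanomethyl-bearing carbon at oxygen path and C4 with a charge of -0.02 e. The exo one has C1 with a charge of -0.07 e at the transition state of the exo cyanomethyl-bearing carbon at oxygen path and C4 with a charge of -0.02 e.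

Distances and charges still leave the heights open. Heights need a convention: the level is ωB97M-V/def2-TZVP//B3LYP-D3(BJ)/def2-SVP in the gas phase, the energies are given in electronic energy and a barrier is counted from the separated molecules, unless something else is named. How high is each barrier? In rising order of the barrier in electronic energy above the separated molecules at ωB97M-V/def2-TZVP//B3LYP-D3(BJ)/def2-SVP in the gas phase: the endo cyanomethyl-bearing carbon at carbon path, 14.8 kcal/mol, and the exo cyanomethyl-bearing carbon at carbon path, 15.8 kcal/mol, about the same; the exo cyanomethyl-bearing carbon at oxygen path, 18.1 kcal/mol; the endo cyanomethyl-bearing carbon at oxygen path, 20.7 kcal/mol. Can the two paths that join C1 to C7 be told apart? The barrier in electronic energy above the separated molecules at ωB97M-V/def2-TZVP//B3LYP-D3(BJ)/def2-SVP in the gas phase of the endo cyanomethyl-bearing carbon at carbon path and that of the exo cyanomethyl-bearing carbon at carbon path lie 0.9 kcal/mol apart, which counts as about the same. The endo cyanomethyl-bearing carbon at carbon path and the exo cyanomethyl-bearing carbon at carbon path lie too close to name a winner. Across the two orientations, for the endo paths, the barrier in electronic energy above the separated molecules at ωB97M-V/def2-TZVP//B3LYP-D3(BJ)/def2-SVP in the gas phase of the endo cyanomethyl-bearing carbon at carbon path lies 5.9 kcal/mol below that of the endo cyanomethyl-bearing carbon at oxygen path. For the exo path that joins C1 to O9, the barrier in electronic energy above the separated molecules at ωB97M-V/def2-TZVP//B3LYP-D3(BJ)/def2-SVP in the gas phase of the exo cyanomethyl-bearing carbon at oxygen path lies 3.3 kcal/mol above that of the endo cyanomethyl-bearing carbon at carbon path. Across all four, the calculation has a range of 5.9 kcal/mol between the lowest and the highest value of the barrier in electronic energy above the separated molecules at ωB97M-V/def2-TZVP//B3LYP-D3(BJ)/def2-SVP in the gas phase in the series.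

What do the closed rings come to, measured against the separated molecules? In rising order of the reaction energy in electronic energy between the separate, relaxed molecules of the two sides at ωB97M-V/def2-TZVP//B3LYP-D3(BJ)/def2-SVP in the gas phase: the endo cyanomethyl-bearing carbon at carbon path, -34.9 kcal/mol, and the exo cyanomethyl-bearing carbon at carbon path, -34.6 kcal/mol, about the same; the endo cyanomethyl-bearing carbon at oxygen path, -33.4 kcal/mol, and the exo cyanomethyl-bearing carbon at oxygen path, -33.0 kcal/mol, about the same. Does the reaction energy go along with the barrier here? Among the four paths, in every pair that differs in both, the lower barrier in electronic energy above the separated molecules at ωB97M-V/def2-TZVP//B3LYP-D3(BJ)/def2-SVP in the gas phase goes with the lower reaction energy between the separate, relaxed molecules of the two sides; in one further pair the barrier differs though the reaction energy does not.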